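Around the reacting atoms of `COC(=O)[C:3]1=[C:7](C(=O)OC)[N:2](C)[C:4](=[O:5])[C:1]1=[O:10]>>COC(=O)[C:3](/[C:7](C(=O)OC)=[N:2]/C)=[C:1]=[O:10].[C-:4]#[O+:5]`, an ester group sits on C3, a second ester group on C7 and a methyl group on N2. C4 and C1 are the two carbonyl carbons of the ring, bearing O5 and O10.

As drawn, from left to right, this step is a loss of carbon monoxide from a pyrrole-2,3-dione to an imidoylketene.

Which atoms make up the ring of `COC(=O)[C:3]1=[C:7](C(=O)OC)[N:2](C)[C:4](=[O:5])[C:1]1=[O:10]`? There are five: C3, C7, N2, C4 and C1, in that sequence around the ring, with a bond from C1 closing it at C3. C3 and C7 share the ring's double bond. C4 is the amide carbonyl carbon, with N2 on one side and C1 on the other. C1 is the ketone carbon, with C4 on one side and C3 on the other.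

Which bonds break? Two do, N2-C4 and C4-C1, and they are the two ring bonds at C4. That carbon departs with O5 as `[C-:4]#[O+:5]`, drawn with a formal negative charge on C4 and a formal positive charge on O5. C4-O5 rises to a triple bond.

What is new in the larger fragment? The five-membered ring is gone, and `C/[N:2]=[C:7](\C(=O)OC)[C:3](=[C:1]=[O:10])C(=O)OC` is an open chain. N2-C7 rises to a double bond, which gives an imine. C3-C7 drops to a single bond. C1-C3 rises to a double bond, and C1 now bears O10 and C3 alone, as the central carbon of the ketene.

Which groups keep their places? The two ester groups remain on C3 and C7, and the methyl group remains on N2.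

The geometries come from B3LYP-D3(BJ)/def2-SVP; the barriers, electronic energies in the gas phase, count from the reactant at its lowest located minimum. The barrier of this step: 39.3 kcal/mol at M06-2X/def2-TZVP; 39.8 kcal/mol at ωB97M-V/def2-TZVP; the move, +0.5 kcal/mol. Eight of ten of the 176 steps of its class computed alike show a move between -0.3 kcal/mol and +0.5 kcal/mol, with a median of +0.1 kcal/mol: this step lies at the upper edge of that span. A small median move, +0.1 kcal/mol: what counts on a next step of this class computed alike is the allowance, 0.4 kcal/mol around the barrier at M06-2X/def2-TZVP with the median added: it held in eight of ten or more of these steps. On this step itself 39.3 kcal/mol with the median added gives 39.4 kcal/mol, 0.4 kcal/mol from the 39.8 kcal/mol at ωB97M-V/def2-TZVP: within that allowance; taken as it is, the barrier at M06-2X/def2-TZVP misses that at ωB97M-V/def2-TZVP by 0.5 kcal/mol; this step is one of the 176 steps counted.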